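How high is the barrier to the step on our board, `[C:7](=[CH:5]/[C@H](c1ccccc1)Sc1ccc(Cl)cc1)(/[O:6][CH2:3][CH:8]=[CH2:4])c1ccccc1>>c1ccccc1[C@@H]([C@@H:5]([CH2:4][CH:8]=[CH2:3])[C:7](c1ccccc1)=[O:6])Sc1ccc(cc1)Cl`?

Let us read the reactant atom by atom. O6 is bonded to C3, C3 to C8, and C8 carries a double bond to C4, a methylene end. On the other side of O6 stands C7, which bears a phenyl group and a double bond to C5. C5 carries one further carbon, and that carbon holds a phenyl group and a sulfur atom with a para-chlorophenyl ring on it. In the product, C5 is bonded to C4, C3 and O6 are no longer bonded, and C7 is a carbonyl carbon with its phenyl group in place.

The drawing shows the Claisen rearrangement of an allyl enol ether.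

We need one new bond and we lose one: C4-C5 forms and C3-O6 breaks. The drawn structures show more. C7-C5 turns into a single bond, and O6-C7 turns into a double bond. On the allyl fragment, C8-C3 turns into a double bond, and C4-C8 becomes a single bond. So the phenyl group on C7 sits on a reacting atom, and the carbon bearing sulfur sits right beside C5.

What are the two key distances? For scale, we have C3-O6 of length 1.44 Å in the path's first minimum and C4-C5 measuring 1.55 Å at the path's end. The saddle point shows lengths of 2.27 Å for C4-C5 and 1.90 Å for C3-O6 at the transition state.

Now let us turn from distances to bonding. GFN2-xTB provided the bond orders, of Wiberg's kind. How far has each bond changed at the saddle point? For the bond being made and the bond being broken, we read a C4-C5 bond order of 0.31 at the saddle point and a C3-O6 bond order of 0.45. Around C7, the computation gives a C7-C5 bond order of 1.42 and an O6-C7 bond order of 1.35. On the allyl fragment, we find a C8-C3 bond order of 1.37 and a C4-C8 bond order of 1.55.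

That leaves the energy, and our opening question.

A neural network potential named OrbMol v2 supplied both geometries and energies. Energies are gas-phase electronic energy, measured from the reactant-side minimum, if nothing else is said.

The step costs a 28.7 kcal/mol barrier. And where does it finish? The calculation assigns the step a -20.3 kcal/mol reaction energy, from the first minimum to the last. A single starting conformer underlies the barrier. The potential was trained to match ωB97M-V with def2-TZVPD. A correction fitted to DFT on similar steps lowered the energy of the saddle point by three tenths of a kcal/mol.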